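The first thought on seeing `C[S:3]CC1OCCO1.C/C=C/[CH2:2][Br:9]>>C/C=C/[CH2:2][S@@+:3](C)CC1OCCO1.[Br-:9]` would be of the sulfur of the sulfide, a large and polarizable atom that should attack a soft primary carbon readily, even with weak basicity.

As drawn, from left to right, this step is a bimolecular alkylation of a sulfide by an alkyl halide to a sulfonium salt.

Partner A is `C[S:3]CC1OCCO1`, which bears S3, and partner B is `C/C=C/[CH2:2][Br:9]`, which bears C2 and Br9. As drawn, S3 carries a methyl group and a methylene group, and that methylene leads to a five-membered ring with two oxygen atoms. C2 is a primary carbon that bears Br9 and stands next to the double bond of the chain. The S3-C2 bond forms and the C2-Br9 bond breaks, which leaves the sulfonium cation `C/C=C/C[S@@+](C)CC1OCCO1` and the bromide anion `[Br-]`.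

The forecaster reasoned that the double bond next to C2 should overlap with the orbital developing at that carbon and so lower the barrier. It thought that the ring beyond sulfur would exert only a mild inductive pull. The small methyl group should offer little hindrance. The forecaster argued that a polar continuum should strongly relieve the charge separation arising from two neutral partners. It concluded that this should be a comparatively easy substitution. For the geometry, the forecaster expected long partial bonds to both S3 and Br9, each stretched by a like amount beyond its normal value. It judged the nucleophile and the leaving group comparably soft, and it concluded that neither partner would dominate and that the transition state should be central.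

These expectations can now be set beside the computed quantities, one at a time. Turning to the calculation, the path has a single stage, and its transition state has a single imaginary frequency of 184i cm-1. Among the frontier orbitals of the two partners, the gap from the HOMO of partner A to the LUMO of partner B at B3LYP-D3(BJ)/ma-def2-SVP (with p functions on hydrogen), 5.1 eV, is smaller than the gap from the HOMO of partner B to the LUMO of partner A at B3LYP-D3(BJ)/ma-def2-SVP (with p functions on hydrogen), 7.4 eV.

The height of the step comes next. For this and the later energies, what follows is free energy (harmonic, 1 M) at ωB97M-V/def2-TZVP on geometries from B3LYP-D3(BJ)/ma-def2-SVP (with p functions on hydrogen) in a conductor-like polarizable continuum model of acetonitrile wherever nothing else is named, with each barrier counted from the complex of the two partners; the geometries were optimised in that medium too. The calculation arrives at a barrier in free energy (harmonic, 1 M) above the complex of the two partners at ωB97M-V/def2-TZVP//B3LYP-D3(BJ)/ma-def2-SVP (with p functions on hydrogen) in a conductor-like polarizable continuum model of acetonitrile that comes to 17.3 kcal/mol. The blind forecast of 18.0 kcal/mol for the barrier in free energy (harmonic, 1 M) above the complex of the two partners at ωB97M-V/def2-TZVP//B3LYP-D3(BJ)/ma-def2-SVP (with p functions on hydrogen) in a conductor-like polarizable continuum model of acetonitrile was 0.7 kcal/mol too high, which counts as a hit. The two ends of the step are separated by a reaction energy of -6.1 kcal/mol in free energy (harmonic, 1 M) between the minima at the two ends of the path at ωB97M-V/def2-TZVP//B3LYP-D3(BJ)/ma-def2-SVP (with p functions on hydrogen) in a conductor-like polarizable continuum model of acetonitrile.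

The geometry of the two changing bonds is the next question. For the forming bond the optimised structures give S3-C2 at 1.86 Å at the product end of the path and S3-C2 at 2.72 Å at the transition state. The forecast of 2.45 Å for S3-C2 was 0.27 Å too short. For the breaking bond they give C2-Br9 at 2.03 Å at the reactant end of the path and C2-Br9 at 2.68 Å at the transition state. On this second distance, the forecast of 2.45 Å for C2-Br9 was 0.23 Å too short. The three reacting atoms stand at an angle S3-C2-Br9 of 159° at the transition state.

What remains is the electronic description of the saddle point. Here the charges are IAO charges and the bond orders are of Wiberg's kind, in the IAO basis, at B3LYP-D3(BJ)/ma-def2-SVP (with p functions on hydrogen). On the sulfur atom the calculation has S3 with a charge of 0.03 e at the reactant end of the path and S3 with a charge of 0.21 e at the transition state. The bromine atom appears as Br9 with a charge of -0.17 e at the reactant end of the path and Br9 with a charge of -0.71 e at the transition state. Between the partners, partner A has given up 0.23 e of charge at the transition state, and partner B has taken up 0.23 e of charge at the transition state. The bonds themselves show an S3-C2 bond order of 0.24 at the transition state and a C2-Br9 bond order of 0.33. Expressed as progress, S3-C2 stands at 26% of its change in bond order, and C2-Br9 stands at 64% of its change in bond order. On average the two forming and breaking bonds stand at 45% of their change in bond order. The blind forecast that the transition state would be central holds: the transition state is central.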